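Take the reaction as drawn, and look at what sits around the reacting atoms: `C[C:6](=[S:8])[O:9][c:5]1ccc(-c2ccccc2Cl)cc1>>C[C:6]([S:8][c:5]1ccc(-c2ccccc2Cl)cc1)=[O:9]`. The step drawn here, read from left to right, is a 1,3 shift of an aryl group from oxygen to sulfur in O-aryl thiono compounds. What does C6 carry in the reactant? You find a methyl group, a double bond to S8 and a single bond to O9. And O9? It bridges C6 and C5, and C5 is a carbon of a benzene ring. Now look across that ring: para to C5 stands a second benzene ring, and this one has a chlorine atom on the carbon ortho to the bond joining the two rings. Which bonds have to change? You can read this from the two sides of the arrow. C5-O9 breaks and C5-S8 forms, so one bond is lost at C5 and one new bond takes its place. At the other end of the unit, C6-S8 drops to a single bond, and O9-C6 rises to a double bond. What do the reacting atoms bear in the product? C5 now bears S8, S8 bridges the ring and C6, and C6 holds the methyl group and a carbonyl oxygen, O9, which has no bond to the ring.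

Gas phase, electronic energies, barriers from the reactant at its lowest located minimum; the geometries come from B3LYP-D3(BJ)/def2-SVP. The barrier of this step: 46.5 kcal/mol at M06-2X/def2-TZVP; 43.9 kcal/mol at ωB97M-V/def2-TZVP; the move, -2.6 kcal/mol. In its class 253 steps are computed alike, median move -2.6 kcal/mol; between -2.8 kcal/mol and -2.4 kcal/mol fall eight of ten moves: this step lies inside that span. For a next step of this class computed alike, add the class's median to its barrier at M06-2X/def2-TZVP and allow 0.2 kcal/mol either way for the barrier at ωB97M-V/def2-TZVP: in the class itself that held for eight of ten or more of the steps. With nothing added this step's barriers at M06-2X/def2-TZVP and at ωB97M-V/def2-TZVP lie 2.6 kcal/mol apart; the sum comes to 43.9 kcal/mol with the median, 0.0 kcal/mol away: within the allowance. This step belongs to the 253 steps counted.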